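`Clc1ccccc1[N:4]=[N+:2]=[N-:6].C[C:1]#[CH:8]`

The ring to watch has five atoms: N4, N2, N6, C8 and C1. The step as drawn: `Clc1ccccc1[N:4]=[N+:2]=[N-:6].C[C:1]#[CH:8]>>C[c:1]1[n:4](-c2ccccc2Cl)[n:2][n:6][cH:8]1`. The step drawn here, read from left to right, is a 1,3-dipolar cycloaddition of an azide to an alkyne. Partner A is `[N-:6]=[N+:2]=[N:4]c1ccccc1Cl`, which bears N2, N4 and N6, and partner B is `[CH:8]#[C:1]C`, which bears C1 and C8.

Reading the drawing first. N4 carries the chlorophenyl ring, with the chlorine on the ring carbon next to the one bonded to N4. C1 carries the methyl group, and C8 carries a hydrogen. Two bonds form, N4-C1 and N6-C8, and no drawn bond breaks. The chain N4, N2, N6 and the triple bond C1-C8 of the starting molecules both end up inside the new ring, which is where the open questions sit. How long are the two new contacts at the saddle point? How far has each one come, and what is going on meanwhile in the chain and in the triple bond? Where between the two ends of the path does the saddle point lie?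

Geometry comes first. The optimised saddle point has N4-C1 at 2.26 Å and N6-C8 at 2.08 Å at the transition state. For scale, set beside these N4-C1 measuring 1.37 Å at the product end of the path and N6-C8 measuring 1.36 Å. Is this a real saddle, and how is the motion shared between the two contacts? The structure has a single imaginary frequency of 420i cm-1. Of the stretching of the two forming bonds in the imaginary mode, N4-C1 makes up 34%.

Now the bonding. Charges are IAO charges and bond orders are Wiberg bond orders in the IAO basis, at B3LYP-D3(BJ)/def2-SVP. At the saddle point the new contacts appear as N4-C1 with a bond order of 0.24 at the transition state and N6-C8 with a bond order of 0.35. Inside the partners, the same structure has N4-N2 with a bond order of 1.40, N2-N6 with a bond order of 2.11 and C1-C8 with a bond order of 2.52. N4-C1 has made 19% of its change in bond order, and N6-C8 has made 26% of its change in bond order. The transition state is early. The path has a single stage.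

Next, the energies. The setting, unless another is named: free energy (harmonic, 1 M), ωB97M-V/def2-TZVP//B3LYP-D3(BJ)/def2-SVP, the gas phase, with a barrier measured from the complex of the two partners.

Which way do electrons go between the two molecules? Look at the frontier orbitals: the gap from the HOMO of partner A to the LUMO of partner B at B3LYP-D3(BJ)/def2-SVP, 7.7 eV, is larger than the gap from the HOMO of partner B to the LUMO of partner A at B3LYP-D3(BJ)/def2-SVP, 6.1 eV. And what does it cost to bend each partner into its saddle-point shape? The electronic distortion energy of partner B at B3LYP-D3(BJ)/def2-SVP in the gas phase, 8.3 kcal/mol, is smaller than that of partner A, 18.6 kcal/mol. Set against those costs is an electronic interaction energy of -13.5 kcal/mol between the two distorted partners at the transition state at B3LYP-D3(BJ)/def2-SVP in the gas phase.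

How high is the climb, then? The calculation gives a 25.5 kcal/mol barrier above the complex of the two partners, in free energy (harmonic, 1 M) at ωB97M-V/def2-TZVP//B3LYP-D3(BJ)/def2-SVP in the gas phase. And where does the step end? The path closes with a reaction energy that comes to -60.6 kcal/mol between the minima at the two ends of the path, in free energy (harmonic, 1 M) at ωB97M-V/def2-TZVP//B3LYP-D3(BJ)/def2-SVP in the gas phase.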